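Look at the two molecules before you think about any energy. The first is `N#C[C:9]#[N+:5][O-:2]`: a cyano group sits on C9, C9 is joined to N5 by a triple bond, and N5 carries O2, with a formal plus on nitrogen and a formal minus on oxygen. The second is `CC(=O)/[CH:8]=[CH:4]/N(C)C`: a dimethylamino group stands on C4 and an acetyl group on C8. What has to happen to reach `CC(=O)[C@H:8]1[O:2][N:5]=[C:9](C#N)[C@@H:4]1N(C)C`? C9-C4 forms and O2-C8 forms. C9-N5 drops to a double bond and C4-C8 drops to a single bond. The product holds a ring of five atoms, with the amino group and the acetyl group on neighbouring ring carbons.

How high would you put the climb from the drawings alone? A forecaster who saw nothing but the structures reasoned that the cyano group should make the dipole highly reactive. It reasoned that the amino-bearing alkene would be a strong polarity partner for it, so that the barrier should come out low. For the reaction energy, the forecaster argued that two pi bonds would be traded for two sigma bonds in an easy ring, which should release much energy. It thought that the lost conjugation of the alkene partner would trim that gain somewhat.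

Now you need a convention, and here it is: barriers are counted from the separated molecules; unless something else is named they are given in electronic energy, in the gas phase, at ωB97M-V/def2-TZVP//B3LYP-D3(BJ)/def2-SVP. For this saddle point the calculation gives a barrier in electronic energy above the separated molecules at ωB97M-V/def2-TZVP//B3LYP-D3(BJ)/def2-SVP in the gas phase that comes to 16.3 kcal/mol. Set beside that number, the blind forecast of 7.0 kcal/mol for the barrier in electronic energy above the separated molecules at ωB97M-V/def2-TZVP//B3LYP-D3(BJ)/def2-SVP in the gas phase came out 9.3 kcal/mol too low. The far side of the step lies at a reaction energy of -40.0 kcal/mol in electronic energy between the separate, relaxed molecules of the two sides at ωB97M-V/def2-TZVP//B3LYP-D3(BJ)/def2-SVP in the gas phase. The blind forecast of -48.0 kcal/mol for the reaction energy in electronic energy between the separate, relaxed molecules of the two sides at ωB97M-V/def2-TZVP//B3LYP-D3(BJ)/def2-SVP in the gas phase came out 8.0 kcal/mol too low.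

From where else can you count? The two partners form a complex on their way in, and starting there you obtain a barrier in electronic energy above the complex of the two partners at ωB97M-V/def2-TZVP//B3LYP-D3(BJ)/def2-SVP in the gas phase that comes to 24.0 kcal/mol. At the level of the geometry itself, counted from the complex of the two partners the barrier in electronic energy at B3LYP-D3(BJ)/def2-SVP in the gas phase is 9.4 kcal/mol higher than counted from the separated molecules. Keep basis-set superposition in mind: with a double-zeta basis, partners that sit close use each other's basis functions, so the complex and the saddle point both come out a few kcal/mol too low relative to the separated molecules.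

What do other levels say about the very same structures? Side by side, keeping the structures of the saddle point and of the minima on both sides as B3LYP-D3(BJ)/def2-SVP gave them, the barrier in electronic energy above the separated molecules in the gas phase is 12.6 kcal/mol at B3LYP-D3(BJ)/def2-SVP, 9.3 kcal/mol at B3LYP-D3(BJ)/6-31G(d), 17.2 kcal/mol at M06-2X/6-311+G(d,p), 19.3 kcal/mol at ωB97X-D/def2-TZVP and 16.3 kcal/mol at ωB97M-V/def2-TZVP. Take one pair from that row as a shift: in electronic energy in the gas phase, the change from B3LYP-D3(BJ)/def2-SVP to ωB97X-D/def2-TZVP//B3LYP-D3(BJ)/def2-SVP raises the barrier, counted from the separated molecules, by 6.7 kcal/mol.

And a surrounding medium? You have two models for each of two solvents. For acetonitrile, going from the gas phase to a conductor-like polarizable continuum model of acetonitrile at B3LYP-D3(BJ)/def2-SVP, in electronic energy, raises the barrier, counted from the separated molecules, by 2.3 kcal/mol, and going from the gas phase to the SMD (solvation model based on density) continuum model of acetonitrile at B3LYP-D3(BJ)/def2-SVP, in electronic energy, raises the barrier, counted from the separated molecules, by 2.2 kcal/mol. For toluene, going from the gas phase to a conductor-like polarizable continuum model of toluene at B3LYP-D3(BJ)/def2-SVP, in electronic energy, raises the barrier, counted from the separated molecules, by 1.2 kcal/mol, and going from the gas phase to the SMD (solvation model based on density) continuum model of toluene at B3LYP-D3(BJ)/def2-SVP, in electronic energy, raises the barrier, counted from the separated molecules, by 2.4 kcal/mol.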